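Reading the labels in `CC[N+:5](=[CH2:9])[O-:4].C[N:7]=[CH2:8]>>CC[N:5]1[CH2:9][N:7](C)[CH2:8][O:4]1`, the bonds to make are C9-N7 and O4-C8. The step drawn here, read from left to right, is a 1,3-dipolar cycloaddition of a nitrone to an imine. One molecule is the nitrone: N5 carries an ethyl group, O4 and a double bond to the methylene carbon C9, with a formal positive charge on N5 and a formal negative charge on O4. The other is the imine: N7 carries a methyl group and a double bond to the methylene carbon C8. Nothing breaks outright: C9-N5 drops to a single bond, and N7-C8 drops to a single bond. At the saddle point the reacting atoms form a ring of five atoms, in the exo arrangement. The product is a five-membered ring running O4, N5, C9, N7, C8 and back to O4, and it carries no formal charges. The geometries are those optimised in the gas phase, and a solvent model enters by single-point energies on them; all barriers rest on electronic energies from B3LYP-D3(BJ)/def2-SVP; a barrier is counted from the separated molecules. The barrier of this step is 10.6 kcal/mol in the gas phase, 13.3 kcal/mol in a conductor-like polarizable continuum model of acetonitrile, a shift of +2.7 kcal/mol with the change of medium. Across the 63 steps counted in this class, the same change of medium shifts the barrier by +3.7 kcal/mol in the median, and by +2.4 kcal/mol to +4.8 kcal/mol in eight of ten; this step belongs to those counted and lies within that span. With a further step of the class in view, the class's rule gives that step's barrier in the conductor-like model of acetonitrile as the one in the gas phase plus 3.7 kcal/mol, in most cases within 1.3 kcal/mol, the span's greatest distance from the median; the margin tells how well the one medium's barrier can stand in for the other's, nothing on the continuum model's accuracy. This step's barrier by the rule is 10.6 kcal/mol plus 3.7 kcal/mol, which is 14.3 kcal/mol; computed in the conductor-like model of acetonitrile, the barrier is 13.3 kcal/mol; the two lie 1.0 kcal/mol apart, inside the margin; had nothing been added, 2.7 kcal/mol would lie between the two.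

How often such an estimate holds was counted on some computed cases of the class; for further cases it may hold less often.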